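`C/[CH:2]=[N:8]\[C:5](C)=[C:7](/C)O`

How far, and which way, is the barrier of a ring closure like this one corrected, and what margin should I keep on a further step?

At the saddle point the bonds change in a ring of four reacting atoms, C2, N8, C5 and C7, and the reaction as drawn is `C/[CH:2]=[N:8]\[C:5](C)=[C:7](/C)O>>C[CH:2]1[N:8]=[C:5](C)[C:7]1(C)O`. A carbon-carbon bond forms, a carbon-nitrogen single bond becomes a double bond, a carbon-carbon double bond becomes a single bond and a carbon-nitrogen double bond becomes a single bond: this step and the other members of its class, steps that start from one molecule, taken from a public data set and computed anew, share this pattern of bonds. The class takes in which changing bonds share an atom and leaves out all else in a structure; in size the members go up to 10 non-hydrogen atoms.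

The reactant is an open chain in which C2 and N8 are joined by a double bond, N8 and C5 by a single bond, and C5 and C7 by a double bond. C2 is one end of this chain and carries a methyl group and one hydrogen. N8 stands next to it, bonded to C2 and C5 and bearing no hydrogen. C5 carries a methyl group. C7 is the other end of the chain and carries a methyl group and a hydroxyl group, which makes this end an enol. The two chain ends are the atoms to be joined: C7-C2 forms. C5-N8 rises to a double bond, C7-C5 drops to a single bond, and C2-N8 drops to a single bond. The product, `C[C:5]1=[N:8][CH:2](C)[C:7]1(C)O`, is a four-membered ring in which C2 and C7 each carry four single bonds and C5 is the carbon of a ring imine.

In this class one molecule passes through the saddle point; its barriers here are measured from the minimum at the reactant end of the path, at B3LYP-D3(BJ)/def2-SVP, gas phase, on that level's own geometries and harmonic frequencies. The energy that vibrations keep at absolute zero, the zero-point energy, differs between starting point and saddle point: that difference is added to the electronic barrier. For this step the calculation gives 38.8 kcal/mol in electronic energy and 37.9 kcal/mol with zero-point energy: its correction is -0.9 kcal/mol. Among 190 steps of this class the correction runs from -1.7 kcal/mol to -0.4 kcal/mol in four cases of five, with -0.9 kcal/mol as its median; the step told here lies inside that range. A margin of 0.8 kcal/mol around the electronic barrier less 0.9 kcal/mol took in at least four in five of these steps: keep it for a further step. Applied here the rule yields 37.9 kcal/mol, the calculation 37.9 kcal/mol; that leaves 0.0 kcal/mol, which is inside the margin.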